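The forecaster thought of the open chain as two parts: a diene, and a partner that would add to it. The step as drawn runs `CO/[CH:2]=[CH:6]/CCC/[CH:5]=[CH:3]/[CH:9]=[CH:7]/F>>CO[C@H:2]1[C@@H:6]2CCC[C@H:5]2[CH:3]=[CH:9][C@H:7]1F`. The step drawn here, read from left to right, is an intramolecular Diels-Alder reaction.

What can be read from the drawing alone? The methoxy group stands on C2 and the fluorine on C7. C2 and C6 share a double bond, and the four carbons C5, C3, C9 and C7 carry two double bonds in a row. Three methylene groups link C6 to C5. The drawn product has a five-membered ring fused to a six-membered ring. Two bonds form, C5-C6 and C7-C2. C3-C9 rises to a double bond, while C5-C3, C9-C7 and C6-C2 each drop to a single bond. The ring fusion at the saddle point of this path is trans.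

What would one need to know beyond that? The forecaster started from the substituents. It reasoned that the methoxy group on C2 would push electron density onto C6. The forecaster judged that the fluorine on C7 would leave the diene not strongly activated either way. It argued that the tether should also pull C5 and C6 together before C7 and C2 approach. The forecaster concluded that C5-C6 should be the more advanced bond and that C7-C2 should be the longer one. For the barrier, the forecaster assumed that neither partner would be strongly polarized and that the tether would help only modestly. It expected a value like that of an unactivated case, with a small extra cost for the trans geometry. That cost should arise because the tether would have to stretch across the forming ring. The forecaster pictured the new bonds as only partly made, and it concluded that the transition state would be central.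

The sceptic's first question is a plain one: how far apart are the reacting carbons at the saddle point? For the pair C5 and C6, the optimised structure has a C5-C6 distance of 2.16 Å at the transition state. The forecast of 2.15 Å for C5-C6 was 0.01 Å too short, which counts as a hit. What of the pair C7 and C2? The same structure has a C7-C2 distance of 2.28 Å. The forecast of 2.40 Å for C7-C2 was 0.12 Å too long, which counts as a hit.

A distance needs a yardstick, and the finished bonds supply one: the calculation has a C5-C6 distance of 1.54 Å at the product end of the path and a C7-C2 distance of 1.56 Å.

Distance is one measure of a bond, and bond order is another. By bond order is meant the Wiberg bond order in the IAO basis, by charge the IAO charge, at B3LYP-D3(BJ)/def2-SVP. The two new bonds carry a C5-C6 bond order of 0.40 at the transition state and a C7-C2 bond order of 0.33. The bond order of C5-C6 at the transition state, 0.40, is larger than that of C7-C2, 0.33. What has happened meanwhile to the bonds of the four-carbon unit? The calculation has a C5-C3 bond order of 1.44 at the transition state, a C3-C9 bond order of 1.39 and a C9-C7 bond order of 1.45. The double bond of the partner stands at a C6-C2 bond order of 1.41.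

Has charge moved on the reacting carbons? At C6 the calculation sets C6 with a charge of -0.22 e at the reactant end of the path beside C6 with a charge of -0.18 e at the transition state. At its former double-bond neighbour the pair is C2 with a charge of 0.05 e at the reactant end of the path and C2 with a charge of 0.05 e at the transition state. The diene's end carbons give C5 with a charge of -0.12 e at the reactant end of the path with C5 with a charge of -0.09 e at the transition state, and C7 with a charge of 0.15 e at the reactant end of the path with C7 with a charge of 0.14 e at the transition state.

How far have the new bonds come by the saddle point? C5-C6 has made 41% of its change in bond order, and C7-C2 has made 35% of its change in bond order. The two forming bonds have made 38% of their change in bond order on average, with a synchronicity of 0.93 at the transition state. Along the path the bonds change in one stage. On the position of the saddle point along the path, the blind forecast that the transition state would be central does not hold: the transition state is early.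

That leaves the energy, and the convention has to come before any value: unless the sentence names something else, read every energy as electronic energy at ωB97M-V/def2-TZVP on geometries from B3LYP-D3(BJ)/def2-SVP in the gas phase and every barrier as measured from the minimum at the reactant end of the path. What does the whole step come to? The calculation arrives at a reaction energy of -28.9 kcal/mol between the minima at the two ends of the path, in electronic energy at ωB97M-V/def2-TZVP//B3LYP-D3(BJ)/def2-SVP in the gas phase. And how high is the climb to the saddle point? The answer is a 31.7 kcal/mol barrier above the minimum at the reactant end of the path, in electronic energy at ωB97M-V/def2-TZVP//B3LYP-D3(BJ)/def2-SVP in the gas phase. The blind forecast of 24.0 kcal/mol for the barrier in electronic energy above the minimum at the reactant end of the path at ωB97M-V/def2-TZVP//B3LYP-D3(BJ)/def2-SVP in the gas phase was 7.7 kcal/mol too low.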